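`N#C[C:8]1(C#N)[CH2:3][N:4]1c1ccc(C(F)(F)F)cc1>>N#C[C-:8](C#N)[N+:4](c1ccc(C(F)(F)F)cc1)=[CH2:3]`

`COc1ccc([N:4]2[CH2:3][C:8]2(C#N)C#N)cc1>>COc1ccc([N+:4](=[CH2:3])[C-:8](C#N)C#N)cc1`

The two reactions drawn here belong to one class: read from left to right, each is a ring opening of an aziridine to an azomethine ylide.

One thing differs between the two structures: the aryl group on N4. In the 4-(trifluoromethyl)phenyl member, that group is a benzene ring with a trifluoromethyl group on the ring carbon opposite the one attached to N4. In the 4-methoxyphenyl member, the same ring carbon carries a methoxy group. Each reactant has a three-membered ring made of N4, C3 and C8. C3 is a methylene carbon, and C8 carries two cyano groups. In both reactions the ring opens as C8-C3 breaks. No new bond forms between atoms that were apart. N4-C3 rises to a double bond, and N4 stays joined to C8. The changed aryl group stands on N4, an atom that gains a bond to C3 and sits next to both ends of the breaking bond. The trifluoromethyl and methoxy groups themselves lie further off, across the benzene ring. Each product is an open chain of C3, N4 and C8. C3 is a methylene end double-bonded to N4, which bears a formal positive charge and the aryl group. C8 bears a formal negative charge and both cyano groups.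

The kind of energy and the level stay the same throughout: electronic energy, at B3LYP-D3(BJ)/def2-SVP; either member's barrier starts from the reactant at its lowest located minimum; two barriers that lie 1.0 kcal/mol or less apart count as too close to call; the energies in both media rest on the geometries optimised in the gas phase. In the gas phase one finds a barrier of 25.0 kcal/mol for the 4-(trifluoromethyl)phenyl member and of 23.8 kcal/mol for the 4-methoxyphenyl member: the two lie 1.2 kcal/mol apart, and the 4-methoxyphenyl member has the lower barrier. In a conductor-like polarizable continuum model of acetonitrile the calculation gives 22.8 kcal/mol for the 4-(trifluoromethyl)phenyl member and 21.9 kcal/mol for the 4-methoxyphenyl member; at 0.9 kcal/mol apart the two are too close to call. Between the gas phase and the conductor-like model of acetonitrile the two barriers move by -2.2 kcal/mol (the 4-(trifluoromethyl)phenyl member) and -1.9 kcal/mol (the 4-methoxyphenyl member); with its sign, as the 4-methoxyphenyl member's barrier less the 4-(trifluoromethyl)phenyl member's, the gap reads -1.2 kcal/mol and then -0.9 kcal/mol: a move of 0.3 kcal/mol. Over 90 counted pairs, made of 50 reactions of this class, 2.1 kcal/mol is the median size of a barrier's move and 0.2 kcal/mol that of a gap's; eight of ten gaps move by 0.4 kcal/mol or less; among the 16 pairs with a called gap in the gas phase the order is the same in the conductor-like model of acetonitrile for 14, the other way round for none and too close to call for 2; this pair is one of those counted. Turning to a further pair of the class, the gap in the conductor-like model of acetonitrile is usually found within 0.4 kcal/mol of the gap in the gas phase; against a gap's 0.2 kcal/mol, a barrier's own median move is 2.1 kcal/mol: twice as much or more; the 0.4 kcal/mol comes from the spread of the gaps' moves and says nothing of the error of the continuum model. For this pair the gap's move is 0.3 kcal/mol: within the 0.4 kcal/mol that covers eight cases of ten; the pair's order, called in the gas phase, comes too close to call in the conductor-like model of acetonitrile.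

How often such an estimate holds was counted on some computed cases of the class; for further cases it may hold less often.

Outside that comparison, on the same geometries, the more reliable ωB97M-V/def2-TZVP gives gas-phase barriers of 33.2 kcal/mol for the 4-(trifluoromethyl)phenyl member and 31.7 kcal/mol for the 4-methoxyphenyl member.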